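I start with what is drawn. `CC[CH:6]=[C:7]=O` is a ketene: C6 carries an ethyl group and one hydrogen, and C7 carries the oxygen. `[O:9]=[CH:1]c1cc(F)cc(F)c1` is an aldehyde: C1 carries one hydrogen and an aryl ring, and O9 is joined to C1 by a double bond. The ring has two fluorine atoms, both meta to C1. The product `CC[C@H:6]1[C:7](=O)[O:9][C@@H:1]1c1cc(F)cc(F)c1` has a four-membered ring. I trace it: C6, C7, O9, C1, and back to C6. The ethyl group stays on C6, and the aryl ring stays on C1. C7 keeps its other oxygen as a carbonyl.

So two bonds form, C6-C1 and C7-O9. C6-C7 drops to a single bond. C1-O9 drops to a single bond. All of this belongs to one step.

Before any numbers, I set down what a blind forecaster made of these structures. The forecaster reasoned that C7 would be the electrophilic site because its oxygen would pull on it. It expected the ethyl group to push density onto C6. It thought the fluorines would drain density from the ring and from C1, and it expected the same drain to weaken O9 as a nucleophile. The forecaster concluded that the best first contact should be C6 with C1. C7-O9 would then lag and close mainly past the barrier. The forecaster pictured a path in two stages, with the carbon-carbon bond building up and the carbon-oxygen bond forming subsequently on the way down. The forecaster judged that the geometry at the saddle point would be open and extended. It inferred a transition state midway between reactants and product. The forecaster argued that ring closure would still demand distortion and orbital mismatch, and it expected the barrier to carry that cost.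

Now I walk the path from the reactant end. Unless something else is named, an energy here is an electronic energy at B3LYP-D3(BJ)/def2-SVP in the gas phase, and a barrier is counted from the complex of the two partners. The bond orders are of Wiberg's kind, in the IAO basis and the charges are IAO charges. I stop on the climb and look at the two new contacts, C6-C1 and C7-O9. At 24% of the stretch of the path in which the bonds change the electronic energy at B3LYP-D3(BJ)/def2-SVP in the gas phase is 21.1 kcal/mol above the complex of the two partners, with C6-C1 at 2.62 Å (bond order 0.15), C7-O9 at 1.79 Å (0.39).

Next I need the top of the path. The transition state comes at 32% of the stretch of the path in which the bonds change. As for the position of the saddle point, the blind forecast that the transition state would be central holds: judged by how far the bond changes have come, the transition state is central.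

How high is that top? The calculation finds a 22.2 kcal/mol barrier in electronic energy above the complex of the two partners at B3LYP-D3(BJ)/def2-SVP in the gas phase. Beside it stands a 27.1 kcal/mol barrier in electronic energy above the complex of the two partners at ωB97M-V/def2-TZVP//B3LYP-D3(BJ)/def2-SVP in the gas phase. The blind forecast of 29.0 kcal/mol for the barrier in electronic energy above the complex of the two partners at B3LYP-D3(BJ)/def2-SVP in the gas phase lies 6.8 kcal/mol over the calculated value.

I go back to the saddle point and compare the two new bonds. At the transition state, C7-O9 is further along than C6-C1. Now I want the place of each bond on the stretch. C7-O9 is half changed at 30% of the stretch of the path in which the bonds change, and then C6-C1 is half changed at 55% of that stretch. On the sequence of the two new bonds, the blind forecast that C6-C1 would change before C7-O9 along the path does not hold: along the path C7-O9 changes before C6-C1.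

And the shape of the whole path? The forecast that the path would run in two stages does not hold: the path runs in one stage.

I turn to the product end and look at the ring bonds once more. At 99% of the stretch of the path in which the bonds change the electronic energy at B3LYP-D3(BJ)/def2-SVP in the gas phase is 4.3 kcal/mol below the complex of the two partners, with C6-C1 at 1.69 Å (bond order 0.90), C7-O9 at 1.38 Å (0.99).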